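`Fc1ccccc1[C:1]#[N+:5][S-:9].COC[C:7]#[CH:8]>>COC[c:7]1[s:9][n:5][c:1](-c2ccccc2F)[cH:8]1`

`Fc1ccccc1[C:1]#[N+:5][S-:9].c1coc([C:7]#[CH:8])n1>>Fc1ccccc1-[c:1]1[n:5][s:9][c:7](-c2ncco2)[cH:8]1`

The two reactions shown share their class: either one, taken from left to right as drawn, is a 1,3-dipolar cycloaddition of a nitrile sulfide to an alkyne.

The single change between the two structures is the group on C7: the methoxymethyl member carries a methoxymethyl group there, and the oxazol-2-yl member carries an oxazol-2-yl group. The left-hand side of each reaction holds two molecules. One is a nitrile sulfide, the chain C1, N5, S9, with a formal positive charge on N5, a formal negative charge on S9 and a fluorinated phenyl ring on C1. The other is a terminal alkyne, in which C8 bears hydrogen and C7 bears the varied group. The right-hand side of each reaction holds one molecule, a five-membered ring of C1, N5, S9, C7 and C8, with no formal charges. Two bonds form in both reactions: C1-C8 and S9-C7. C1-N5 and C8-C7 are drawn as triple bonds on the left-hand side, and on the right-hand side each is a ring bond. The varied group sits directly on C7, an atom whose bonds change, on both sides of the equation. On the left-hand side C7 is an alkyne carbon; on the right-hand side it is a ring carbon bonded to S9 and C8. The methoxymethyl group is attached through its methylene carbon, with its oxygen one atom further off. The oxazol-2-yl group is attached through the ring carbon between its oxygen and its nitrogen.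

What is compared throughout is the electronic reaction energy at B3LYP-D3(BJ)/def2-SVP; for both members the reaction energy is taken between the separate, relaxed molecules of the two sides, right-hand side less left-hand side; reactants and products keep their gas-phase structures, and the solvent model is applied to these in a single-point calculation; a difference of 1.0 kcal/mol or less is too close to call; above that, the lower reaction energy is the more negative or less positive one.

In the gas phase the methoxymethyl member shows a reaction energy of -83.3 kcal/mol, the oxazol-2-yl member one of -85.7 kcal/mol: a difference of 2.4 kcal/mol, and the oxazol-2-yl member lies lower.

In a conductor-like polarizable continuum model of acetonitrile the reaction energy of the methoxymethyl member is -79.1 kcal/mol and that of the oxazol-2-yl member -80.6 kcal/mol; the two differ by 1.5 kcal/mol, with the oxazol-2-yl member the lower.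

Run the oxazol-2-yl member's reaction forwards and the methoxymethyl member's backwards, on paper: the energy of that exchange is the oxazol-2-yl member's reaction energy less the methoxymethyl member's.

The methoxymethyl member's reaction energy shifts by +4.2 kcal/mol between the gas phase and the conductor-like model of acetonitrile; the oxazol-2-yl member's shifts by +5.1 kcal/mol; the difference between the two changes by 0.9 kcal/mol, from -2.4 kcal/mol to -1.5 kcal/mol.

For this class the count runs over 363 pairs, which draw on 281 reactions: this change of medium shifts a reaction energy by 3.5 kcal/mol and the difference within a pair by 0.4 kcal/mol, median sizes; in eight pairs out of ten the difference changes by at most 1.0 kcal/mol; a lower member is named in the gas phase in 186 pairs; in the conductor-like model of acetonitrile that member stays lower in 168, gives way in 6, and the call is too close in 12; this pair was itself counted.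

On a further pair from this class, the difference in the conductor-like model of acetonitrile can be put equal to the one in the gas phase, a rule that is off by 1.0 kcal/mol or less eight times out of ten; in 168 of the 186 ranked pairs the lower member stays the same; single reaction energies are shifted at least twice as much, 3.5 kcal/mol against 0.4 kcal/mol in the median; whether the continuum model is right in itself, these counts do not say.

Carried over unchanged, this pair's difference would be off by 0.9 kcal/mol, within the 1.0 kcal/mol allowed; the oxazol-2-yl member stays the lower member, in the gas phase and in the conductor-like model of acetonitrile.

How often such an estimate holds was counted on some computed cases of the class; for further cases it may hold less often.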